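What did the forecaster have to go on? Only the drawn reaction, `[H]/N=C/[NH:5][CH2:6][NH:4][CH:8]=O>>[NH:4]=[CH2:6].[H]/N=C/[NH:5][CH:8]=O`, the list of bonds that change, and the questions put to it. It saw no length, no bond order and no energy.

What do the drawings say by themselves? In the reactant `[H]/N=C/[NH:5][CH2:6][NH:4][CH:8]=O` the methylene carbon C6 sits between the two nitrogens N5 and N4, and N4 carries the formyl carbon C8. In the products, `[NH:4]=[CH2:6]` and `[H]/N=C/[NH:5][CH:8]=O`, C8 is bonded to N5. N5-C8 forms. N4-C8 breaks, and C6-N5 breaks. C6-N4 rises to a double bond. The reacting atoms N5, C6, N4 and C8 make a ring of four atoms at the transition state.

How high did the forecaster think the barrier would be? The forecaster reasoned that moving an acyl group through a four-centre arrangement is an awkward event with poorly matched orbitals, so the barrier should be high. It mistakenly thought that the amidine on N5 would make this nitrogen a fair nucleophile toward C8, whereas the amidine delocalises the lone pair of N5 and is nucleophilic mainly at its imine nitrogen. It also thought that the carbonyl oxygen could take up negative charge. The forecaster argued that the new pi bond of the departing imine would help as well. The helpers were expected to take only a little off the cost.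

What geometry did it picture? The forecaster pictured C8 as pyramidalised, with both nitrogens binding it in a near tetrahedral fashion. From this it expected N5-C8 to be somewhat shorter than N4-C8 at the transition state. The forecaster judged bond making and bond breaking to be roughly balanced, so the transition state should be central.

Bond orders (Wiberg, IAO basis) and IAO charges are ours, at B3LYP-D3(BJ)/def2-SVP on the geometries of the RGD1 data set. The saddle point and the energies are that set's own: electronic energies at B3LYP-D3/TZVP in the gas phase, each side as the set optimised it, each molecule on its own. The set assigned the saddle point to this reaction with a trained classifier, and it reports no path followed from it at a DFT level.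

What does the ring look like at the saddle point? The optimised structure has an N5-C8 distance of 1.68 Å at the transition state. For this bond, the forecast of 1.80 Å for N5-C8 is 0.12 Å longer than the calculated value and counts as a hit. Its partner on the same carbon comes out with an N4-C8 distance of 1.70 Å. The forecast of 1.90 Å for N4-C8 is 0.20 Å longer than the calculated value. The third side of the ring shows a C6-N5 distance of 1.98 Å.

How much bonding is there? By the Wiberg analysis the ring carries a bond order of 0.66 for N5-C8 and a bond order of 0.62 for N4-C8. The bridge shows a bond order of 0.43 for C6-N5 and a bond order of 1.42 for C6-N4.

How far has each bond come? In shares of the change, N5-C8 has made 57% of its change in bond order, and N4-C8 has made 49% of its change in bond order. Next, C6-N5 has made 57% of its change in bond order. On average the three forming and breaking bonds stand at 54% of their change in bond order. On the position of the saddle point, the blind forecast that the transition state would be central holds: the transition state is central.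

What does the fragmentation cost? The two products give a reaction energy of 24.3 kcal/mol. The back reaction has a reverse barrier above the separate products that comes to 43.6 kcal/mol. The calculation finds a 67.9 kcal/mol barrier above the reactant. As to that height, the blind forecast of 46.0 kcal/mol for the barrier lies 21.9 kcal/mol under the calculated value.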